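`O=[S@@:3]1[CH2:9][CH:2]=[CH:5][CH2:4][O:8]1>>O=[S:3]=[O:8].[CH2:9]=[CH:2][CH:5]=[CH2:4]`

`CC(=O)[C:2]1=[CH:5][CH2:4][O:8][S@@:3](=O)[CH2:9]1>>CC(=O)[C:2]([CH:5]=[CH2:4])=[CH2:9].O=[S:3]=[O:8]`

The pair shown is made of two reactions of a single class: from left to right as drawn, a retro-hetero-Diels-Alder loss of sulfur dioxide from a sultine to a diene each time.

One change separates the two left-hand structures: the hydrogen on C2 of the hydrogen member is an acetyl group in the acetyl member. Apart from that, both start as one molecule, a six-membered ring running S3, C9, C2, C5, C4, O8, with an oxo oxygen on S3 and a double bond C2-C5. Each right-hand side has two separate molecules: sulfur dioxide, made of S3, O8 and the oxo oxygen, and a four-carbon diene, C9, C2, C5, C4. The same bonds change in both members. C9-S3 and C4-O8 are gone on the right, where no ring is left. C9-C2 and C5-C4 are single on the left and double on the right; S3-O8 is also single on the left and double on the right; C2-C5 is double on the left and single on the right. The acetyl group is bonded to C2 on both sides, directly on an atom whose bonds change. On the left, C2 is a ring alkene carbon between C9 and C5; on the right, it is an inner carbon of the diene, with the methylene end C9 next to it.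

The structures of reactants and products were optimised once, in the gas phase, and both media use them; one definition serves both members: right-hand side less left-hand side, taken between the separate, relaxed molecules of the two sides; only the medium changes; the reaction energies stay electronic and at B3LYP-D3(BJ)/def2-SVP; two reaction energies within 1.0 kcal/mol of each other are too close to call; otherwise the more negative one is named as the lower.

In the gas phase, 14.4 kcal/mol is computed as the reaction energy of the hydrogen member, 20.0 kcal/mol as that of the acetyl member: the hydrogen member is lower in reaction energy by 5.6 kcal/mol.

For the reaction energy in a conductor-like polarizable continuum model of toluene the calculation returns 15.0 kcal/mol for the hydrogen member and 20.6 kcal/mol for the acetyl member: a difference of 5.6 kcal/mol, and the hydrogen member lies lower.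

The acetyl member's reaction energy less the hydrogen member's equals the energy of an exchange on paper, in which the acetyl member's reaction runs forwards and the hydrogen member's backwards.

On going from the gas phase to the conductor-like model of toluene the reaction energy of the hydrogen member shifts by +0.6 kcal/mol, the one of the acetyl member by +0.6 kcal/mol; the difference is +5.6 kcal/mol both times: unchanged to the tenth.

Within the class (240 counted pairs from 221 reactions), the median shift of a reaction energy is 0.3 kcal/mol in size, the median change of a difference 0.2 kcal/mol; eight in ten differences change by 0.4 kcal/mol or less; of 132 pairs with a lower member in the gas phase, that member is still the lower in the conductor-like model of toluene in 125, the other one in none, and the call is too close in 7; this pair is part of that count.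

Given a further pair from this class, the difference in the gas phase is kept as the estimate in the conductor-like model of toluene, with 0.4 kcal/mol either way covering eight cases out of ten; in 125 of the 132 ranked pairs the lower member stays the same; for a single reaction energy the median shift is 0.3 kcal/mol, above the difference's 0.2 kcal/mol yet under two times that; whether the continuum model is right in itself, these counts do not say.

The rule holds exactly here: the difference is the same to the tenth at both settings; and the hydrogen member keeps the lower reaction energy from the gas phase to the conductor-like model of toluene.

How often such an estimate holds was counted on some computed cases of the class; for further cases it may hold less often.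

A basis as small as def2-SVP describes oxidised sulfur poorly. With the geometries unchanged, a better level, ωB97M-V/def2-TZVP, gives gas-phase reaction energies of +8.8 kcal/mol for the hydrogen member and +14.0 kcal/mol for the acetyl member.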